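The exam question asks us to trace the reaction `C[O:3][C:9]Cl.C[SiH:8](C)C1CCC1>>C[O:3][C@H:9](Cl)[Si:8](C)(C)C1CCC1` from the reactant end to the product end, and to state where its transition state lies and how high its barrier is.

Two bonds have to be made and one broken: C9-Si8 forms, C9-H8 forms and Si8-H8 breaks. C9 is the divalent carbon of `C[O:3][C:9]Cl`; it carries O3 of the methoxy group and a chlorine atom, and it has no hydrogen of its own. O3 is bonded to a methyl group and to C9 on both sides of the arrow, and the chlorine atom stays on C9 as drawn. Si8 in `C[SiH:8](C)C1CCC1` carries two methyl groups, a cyclobutyl group and H8, the one hydrogen on silicon. The cyclobutyl ring counts four carbon atoms and is drawn intact on both sides of the arrow. In `C[O:3][C@H:9](Cl)[Si:8](C)(C)C1CCC1`, C9 carries four different substituents: the methoxy group through O3, the chlorine atom, the former H8 and the silyl group through Si8. Where Si8 carried H8, it now carries C9, which gives it four carbon neighbours. Both Si8 and H8 end up bonded to C9. The step drawn here, read from left to right, is an insertion of a singlet carbene into the Si-H bond of a hydrosilane.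

Two conventions apply from here on. Throughout, energies are given in electronic energy at B3LYP-D3(BJ)/def2-SVP in the gas phase and a barrier is counted from the complex of the two partners, unless something else is named. In what comes next, by bond order is meant the Wiberg bond order in the IAO basis. The path has a single stage.

The atoms to watch along it are C9, Si8 and H8, and the three distances between them. 1% into the stretch of the path in which the bonds change, the electronic energy at B3LYP-D3(BJ)/def2-SVP in the gas phase stands at 4.5 kcal/mol above the complex of the two partners; C9-Si8 is 2.90 Å long (bond order 0.07), C9-H8 is 2.34 Å long (0.04), Si8-H8 is 1.50 Å long (0.88).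

Where does the transition state lie? The transition state is reached at 66% of the stretch of the path in which the bonds change.

What do C9-Si8, C9-H8 and Si8-H8 look like at that saddle point? 66% into the stretch of the path in which the bonds change, the electronic energy at B3LYP-D3(BJ)/def2-SVP in the gas phase stands at 12.0 kcal/mol above the complex of the two partners; C9-Si8 is 2.18 Å long (bond order 0.42), C9-H8 is 1.75 Å long (0.32), Si8-H8 is 1.58 Å long (0.57).

How far have these three bonds come on average at the saddle point? Early or late is judged here by the bond orders: on average the three forming and breaking bonds have come 41% of their way at the transition state (early under 40%, late over 60%), which makes it central; the place on the way, in per cent of the stretch, is a second measure.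

How high is the barrier? The calculation finds a barrier of 12.0 kcal/mol in electronic energy above the complex of the two partners at B3LYP-D3(BJ)/def2-SVP in the gas phase. Beside it stands a barrier of 12.1 kcal/mol in electronic energy above the complex of the two partners at ωB97M-V/def2-TZVP//B3LYP-D3(BJ)/def2-SVP in the gas phase.

The next bond to look at is Si8-H8, with C9-Si8 and C9-H8 beside it. 97% into the stretch of the path in which the bonds change, the electronic energy at B3LYP-D3(BJ)/def2-SVP in the gas phase stands at 15.3 kcal/mol below the complex of the two partners; C9-Si8 is 1.99 Å long (bond order 0.74), C9-H8 is 1.14 Å long (0.89), Si8-H8 is 2.07 Å long (0.05). From the point at 97% of that stretch the energy has 44.5 kcal/mol yet to fall to the minimum at the product end of the path. For the step as drawn, the calculation gives a reaction energy that comes to -59.8 kcal/mol in electronic energy between the minima at the two ends of the path at B3LYP-D3(BJ)/def2-SVP in the gas phase.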